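Notes to self: one nitrone, two alkynes, one change. The nitrone `C=CC[N+:7](=[CH2:2])[O-:4]` has an allyl group on N7, a bare methylene end at C2 and the oxygen O4, with the formal plus on N7 and the formal minus on O4. The alkynes are `[CH:3]#[C:1]COC` and `[CH:3]#[C:1]C`. Each has a terminal C3 bearing one hydrogen and its group on the internal carbon C1: methoxymethyl in one member, methyl in the other. That group is the change, and it stands on an atom that gains a bond. C2-C1 forms, and O4-C3 forms at the other end of the alkyne. As drawn, C2-N7 drops to a single bond and C1-C3 is left a double bond. The products, `C=CC[N:7]1[CH2:2][C:1](COC)=[CH:3][O:4]1` and `C=CC[N:7]1[CH2:2][C:1](C)=[CH:3][O:4]1`, each have a five-membered ring of N7, C2, C1, C3 and O4. The ether oxygen of the methoxymethyl group is one saturated carbon away from C1.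

The forecaster reasoned that a methyl group would push electron density into the alkyne, while the ether oxygen would withdraw it by induction. The forecaster mistook C2 for the nucleophilic end of the dipole, which in a nitrone is the oxygen. On that mistaken premise, a C1 made more electron-poor should strengthen the interaction along the forming C2-C1 bond and should give the methoxymethyl member the lower barrier. The forecaster expected that effect to be attenuated across the saturated carbon, but it guessed a real gap between the two barriers.

Unless something else is named, an energy here is an electronic energy at ωB97M-V/def2-TZVP on geometries from B3LYP-D3(BJ)/def2-SVP in the gas phase, and a barrier is counted from the separated molecules. On direction: the blind forecast that the methoxymethyl member would have the lower barrier holds: the barrier in electronic energy above the separated molecules at ωB97M-V/def2-TZVP//B3LYP-D3(BJ)/def2-SVP in the gas phase for the methyl member, 15.1 kcal/mol, is higher than that for the methoxymethyl member, 10.8 kcal/mol. The blind forecast of 1.2 kcal/mol for the gap by which the methoxymethyl member would lie below the other, both barriers taken in electronic energy above the separated molecules at ωB97M-V/def2-TZVP//B3LYP-D3(BJ)/def2-SVP in the gas phase, came out 3.1 kcal/mol too small. Going from the methyl group to the methoxymethyl group, the barrier in electronic energy above the separated molecules at ωB97M-V/def2-TZVP//B3LYP-D3(BJ)/def2-SVP in the gas phase of the methoxymethyl member lies 4.3 kcal/mol below that of the methyl member.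

Now the transition states, where the reacting atoms form a ring of five atoms in both members. Bond orders are Wiberg bond orders in the IAO basis and charges are IAO charges, at B3LYP-D3(BJ)/def2-SVP. The transition state is early in both members. Two bonds to take one at a time: C2-C1, on the atom with the group, then O4-C3. At the transition state of the methoxymethyl member, C2-C1 and O4-C3 are about equally far along. Across the pair, the two members are about the same in the share of its change in bond order that C2-C1 has made, the share of its change in bond order that O4-C3 has made, the charge on C2, the charge on O4 and the charge on C3, all at the transition state.

The atom that carries the group is C1: the charge on C1 at the transition state of the methoxymethyl member, -0.12 e, is more negative than that at the transition state of the methyl member, -0.08 e.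

At the end of the step, with the ring closed, the reaction energy in electronic energy between the separate, relaxed molecules of the two sides at ωB97M-V/def2-TZVP//B3LYP-D3(BJ)/def2-SVP in the gas phase for the methyl member, -48.8 kcal/mol, is higher than that for the methoxymethyl member, -52.9 kcal/mol.

One more pair of barriers, from the geometry level: the barrier in electronic energy above the separated molecules at B3LYP-D3(BJ)/def2-SVP in the gas phase for the methyl member, 10.3 kcal/mol, is higher than that for the methoxymethyl member, 5.4 kcal/mol.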